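Start with what the drawings alone allow. The azide `C[N:8]=[N+:4]=[N-:6]` is a chain of three nitrogens: N8 carries a methyl group, N4 sits in the middle with the formal positive charge, and N6 is the terminal atom with the formal negative charge. The alkyne `COC(=O)[C:9]#[C:7]C(F)(F)F` has two differently dressed carbons: C9 bears the methyl ester group, C7 bears the trifluoromethyl group. In the product `COC(=O)[c:9]1[n:6][n:4][n:8](C)[c:7]1C(F)(F)F` all five labelled atoms belong to one five-membered ring. The methyl-bearing nitrogen is joined to the carbon with the trifluoromethyl group, and the terminal nitrogen is joined to the carbon with the ester.

So the bookkeeping is short. N8-C7 forms and N6-C9 forms. The triple bond of the alkyne, C7-C9, is drawn in the product as a ring bond. The reacting atoms make a ring of five atoms at the saddle point.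

The drawings stop there, and a sceptic has to list what they leave open. How high is the barrier? Where on the path does the saddle point lie? How does each of the two new bonds stand at a given point of the path? Does the path contain any halt between reactants and product?

Two conventions have to be fixed, or the numbers mean nothing. On bonding, by bond order is meant the Wiberg bond order in the IAO basis. On energies, unless something else is named, an energy here is an electronic energy at B3LYP-D3(BJ)/def2-SVP in the gas phase, and a barrier is counted from the complex of the two partners.

Now to the reactant end of the path, where the thing to look at is the distance across each of the two gaps between azide and alkyne. In the calculation, at 2% of the stretch of the path in which the bonds change the electronic energy at B3LYP-D3(BJ)/def2-SVP in the gas phase is 8.3 kcal/mol above the complex of the two partners, with N8-C7 at 2.39 Å (bond order 0.10), N6-C9 at 2.66 Å (0.05).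

The next thing to know is where the top is. According to the computed path, the transition state lies at 34% of the stretch of the path in which the bonds change. What do the two gaps look like at that very place? There, at 34% of the stretch of the path in which the bonds change the electronic energy at B3LYP-D3(BJ)/def2-SVP in the gas phase is 13.8 kcal/mol above the complex of the two partners, with N8-C7 at 2.07 Å (bond order 0.32), N6-C9 at 2.29 Å (0.24). As a verdict on its position, judged by how far the bond changes have come, the transition state is early.

How high, then, is the climb? The geometry's own level yields a 13.8 kcal/mol barrier in electronic energy above the complex of the two partners at B3LYP-D3(BJ)/def2-SVP in the gas phase. A single functional is one witness only, and a second one on the same geometry returns a 16.8 kcal/mol barrier in electronic energy above the complex of the two partners at ωB97M-V/def2-TZVP//B3LYP-D3(BJ)/def2-SVP in the gas phase.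

What of the progress of each new bond? For the bond at the methyl-bearing nitrogen, N8-C7 reaches half of its change at 55% of the stretch of the path in which the bonds change. For the bond at the terminal nitrogen, N6-C9 reaches half of its change at 62% of that stretch. On the question of a halt along the way, the path has a single stage.

It remains to check the product end, where the points to inspect are the two ring bonds that were gaps at the start and the energy at which the ring arrives. In the computed path, at 98% of the stretch of the path in which the bonds change the electronic energy at B3LYP-D3(BJ)/def2-SVP in the gas phase is 51.6 kcal/mol below the complex of the two partners, with N8-C7 at 1.42 Å (bond order 1.18), N6-C9 at 1.42 Å (1.26).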